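`Cl[C:8](/[CH:4]=[CH:3]\[CH:9]=[CH:10]/[CH3:1])=[CH:5]\Cl`

The two paths in this case share their starting molecule, `Cl/C=C(Cl)/[CH:4]=[CH:3]\[CH:9]=[CH:10]/[CH3:1]`, and they share the bond that must break: both take the hydrogen H1 off the methyl carbon C1. Three double bonds stand along the chain, C10-C9, C3-C4 and C8-C5, in the numbering of `Cl[C:8](/[CH:4]=[CH:3]\[CH:9]=[CH:10]/[CH3:1])=[CH:5]\Cl`, and the two chlorine atoms are bonded to C8 and C5. Each path moves one hydrogen along this chain, and in each of them one bond to H1 forms while one breaks. In both products C1 carries two hydrogens and stands at the end of a double bond to C10.

The fork lies in where H1 arrives. Counted along the chain from C1, C4 is the fifth carbon and C5 the seventh.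

The one-five hydrogen shift to ZZ-triene is drawn as `Cl/C=C(Cl)/[CH:4]=[CH:3]\[CH:9]=[CH:10]/[CH3:1]>>Cl/C=C(\Cl)[CH2:4]/[CH:3]=[CH:9]\[CH:10]=[CH2:1]`. Here H1-C4 forms and H1-C1 breaks. C1-C10 and C9-C3 rise to double bonds, while C10-C9 and C3-C4 drop to single bonds. In the product, `[CH2:1]=[CH:10]/[CH:9]=[CH:3]\[CH2:4]/C(Cl)=C/Cl`, C4 carries two hydrogens and stands between the new pair of double bonds and the chlorine-bearing double bond, which this path leaves as drawn.

The one-seven hydrogen shift to EZ-triene is drawn as `Cl[C:8](/[CH:4]=[CH:3]\[CH:9]=[CH:10]/[CH3:1])=[CH:5]\Cl>>Cl/[C:8](=[CH:4]/[CH:3]=[CH:9]\[CH:10]=[CH2:1])[CH2:5]Cl`. Here H1-C5 forms and H1-C1 breaks. C1-C10, C9-C3 and C4-C8 rise to double bonds, while C10-C9, C3-C4 and C8-C5 drop to single bonds. The product, `[CH2:1]=[CH:10]/[CH:9]=[CH:3]\[CH:4]=[C:8](\Cl)[CH2:5]Cl`, has three double bonds in an unbroken run, and C5 carries two hydrogens and one chlorine.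

Two questions stand open. Where does H1 stand between its two carbons at each transition state? And how high is each barrier, counted from the one reactant that the paths have in common?

Take the shift to C4. The optimised structure shows lengths of 1.45 Å for H1-C4 and 1.43 Å for H1-C1 at the transition state of the one-five hydrogen shift to ZZ-triene path. The next measure of these two bonds is their bond order, and the bond orders are of Wiberg's kind, in the IAO basis, at B3LYP-D3(BJ)/def2-SVP. On that measure, H1-C4 stands at 47% of its change in bond order at the transition state of the one-five hydrogen shift to ZZ-triene path, and H1-C1 stands at 51% of its change in bond order.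

Turn to the shift to C5. Its optimised saddle point shows lengths of 1.35 Å for H1-C5 and 1.37 Å for H1-C1 at the transition state of the one-seven hydrogen shift to EZ-triene path. For the bond orders of this structure, H1-C5 stands at 50% of its change in bond order, and H1-C1 stands at 53% of its change in bond order.

Now the energies of these two structures. Barriers are counted from the reactant at its lowest located minimum; unless something else is named they are given in electronic energy, in the gas phase, at ωB97M-V/def2-TZVP//B3LYP-D3(BJ)/def2-SVP. In the calculation, from the one-seven hydrogen shift to EZ-triene path to the one-five hydrogen shift to ZZ-triene path the barrier in electronic energy above the reactant at its lowest located minimum at ωB97M-V/def2-TZVP//B3LYP-D3(BJ)/def2-SVP in the gas phase goes up by 10.8 kcal/mol, from 28.7 kcal/mol to 39.5 kcal/mol. The one-seven hydrogen shift to EZ-triene path is favoured over the one-five hydrogen shift to ZZ-triene path, of the paths computed.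

Next, the two saddle points side by side. H1-C1 is broken on both paths, and its length is the place to begin: H1-C1 at the transition state of the one-five hydrogen shift to ZZ-triene path, 1.43 Å, is longer than that bond at the transition state of the one-seven hydrogen shift to EZ-triene path, 1.37 Å. And the share of change in that bond? The share of its change in bond order that H1-C1 has made at the transition state of the one-seven hydrogen shift to EZ-triene path, 53%, and that at the transition state of the one-five hydrogen shift to ZZ-triene path, 51%, are about the same.

Within each path, how do the two bonds to H1 stand to one another? H1-C1 and H1-C4 are about equally far along at the transition state of the one-five hydrogen shift to ZZ-triene path, and at the transition state of the one-seven hydrogen shift to EZ-triene path, H1-C1 and H1-C5 are about equally far along. Where on its path does each saddle point lie? The transition state is central in both paths.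

The end points of the two paths can be set beside each other as well: the reaction energy in electronic energy between the separate, relaxed molecules of the two sides at ωB97M-V/def2-TZVP//B3LYP-D3(BJ)/def2-SVP in the gas phase on the one-seven hydrogen shift to EZ-triene path, -1.1 kcal/mol, is lower than that on the one-five hydrogen shift to ZZ-triene path, 2.1 kcal/mol. A second pair of barriers stands beside the first, for the reader to weigh: the barrier in electronic energy above the reactant at its lowest located minimum at B3LYP-D3(BJ)/def2-SVP in the gas phase on the one-five hydrogen shift to ZZ-triene path, 37.2 kcal/mol, is higher than that on the one-seven hydrogen shift to EZ-triene path, 21.6 kcal/mol.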